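`C[Si](C)(C)[C@@H:3]1[C:4](=O)[CH:6]=[C:5]1c1ccncc1`

Look at what hangs on the ring. The starting material is a four-membered carbon ring with a ketone in it and one double bond. C4 is the ketone carbon. Its neighbour C3 carries a trimethylsilyl group and one hydrogen, and it is a stereocentre. C5 carries a pyridine ring, joined through the carbon opposite the nitrogen. C6 has one hydrogen on it and links C5 to C4.

The step as drawn is `C[Si](C)(C)[C@@H:3]1[C:4](=O)[CH:6]=[C:5]1c1ccncc1>>C[Si](C)(C)/[CH:3]=[C:5](\c1ccncc1)[CH:6]=[C:4]=O`.

Reading across, C4-C3 breaks. C5-C3 rises to a double bond, C6-C5 drops to a single bond, and C4-C6 rises to a double bond. The ring is gone on the right, and the stereocentre at C3 with it. C4 keeps its oxygen and stands between two double bonds, one to C6 and one to that oxygen. The silyl group stays on C3 and the pyridine ring stays on C5.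

As drawn, from left to right, this step is an electrocyclic ring opening of a cyclobutenone to a vinylketene.

A chemist planning around this compound has three plain questions. How high is the barrier? How far does that number differ from level to level? What reaction energy does each level give?

The saddle point and the minima on both sides were optimised at B3LYP-D3(BJ)/def2-SVP, and every other level is a single point on those geometries. Unless something else is named, an energy here is an electronic energy at B3LYP-D3(BJ)/def2-SVP in the gas phase, and a barrier is counted from the reactant at its lowest located minimum.

Take the shifts first. Begin with the level that keeps the functional of the geometry and swaps the basis set: going from B3LYP-D3(BJ)/def2-SVP to B3LYP-D3(BJ)/6-31G(d)//B3LYP-D3(BJ)/def2-SVP, in electronic energy in the gas phase, moves the barrier, counted from the reactant at its lowest located minimum, by 0.1 kcal/mol, which counts as about the same. Three levels remain, each with another functional and another basis set. Next in line, going from B3LYP-D3(BJ)/def2-SVP to M06-2X/6-311+G(d,p)//B3LYP-D3(BJ)/def2-SVP, in electronic energy in the gas phase, raises the barrier, counted from the reactant at its lowest located minimum, by 2.7 kcal/mol. After that, going from B3LYP-D3(BJ)/def2-SVP to ωB97M-V/def2-TZVP//B3LYP-D3(BJ)/def2-SVP, in electronic energy in the gas phase, raises the barrier, counted from the reactant at its lowest located minimum, by 2.9 kcal/mol. And for the last of the three, going from B3LYP-D3(BJ)/def2-SVP to ωB97X-D/def2-TZVP//B3LYP-D3(BJ)/def2-SVP, in electronic energy in the gas phase, raises the barrier, counted from the reactant at its lowest located minimum, by 3.7 kcal/mol.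

Now the barriers themselves, in the same order of levels, with the geometry's own level at the head. On the geometries optimised at B3LYP-D3(BJ)/def2-SVP, the saddle point's and those of the minima on both sides, the barrier in electronic energy above the reactant at its lowest located minimum in the gas phase comes to 24.9 kcal/mol at B3LYP-D3(BJ)/def2-SVP, 25.0 kcal/mol at B3LYP-D3(BJ)/6-31G(d), 27.6 kcal/mol at M06-2X/6-311+G(d,p), 27.8 kcal/mol at ωB97M-V/def2-TZVP and 28.6 kcal/mol at ωB97X-D/def2-TZVP.

That leaves the two sides of the step. For the reaction energy, the calculation arrives at a 0.4 kcal/mol reaction energy in electronic energy between the separate, relaxed molecules of the two sides at B3LYP-D3(BJ)/def2-SVP in the gas phase. The next two levels in the order give a 1.1 kcal/mol reaction energy in electronic energy between the separate, relaxed molecules of the two sides at B3LYP-D3(BJ)/6-31G(d)//B3LYP-D3(BJ)/def2-SVP in the gas phase and a 0.3 kcal/mol reaction energy in electronic energy between the separate, relaxed molecules of the two sides at M06-2X/6-311+G(d,p)//B3LYP-D3(BJ)/def2-SVP in the gas phase. The final two give a 1.2 kcal/mol reaction energy in electronic energy between the separate, relaxed molecules of the two sides at ωB97M-V/def2-TZVP//B3LYP-D3(BJ)/def2-SVP in the gas phase and a 1.9 kcal/mol reaction energy in electronic energy between the separate, relaxed molecules of the two sides at ωB97X-D/def2-TZVP//B3LYP-D3(BJ)/def2-SVP in the gas phase.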